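Notes on one step, for later me. In `CC(C)(C)[C:6]#[CH:8].Cl[B:3](Cl)[Cl:4]>>CC(C)(C)/[C:6](=[CH:8]/[B:3](Cl)Cl)[Cl:4]` the alkyne carbon C6 carries a tert-butyl group, and C8 at the other end of the triple bond carries one hydrogen. B3 carries three chlorines, one of them labelled Cl4. Two molecules go in and one comes out. Reading across the arrow, C8-B3 forms, C6-Cl4 forms and B3-Cl4 breaks. So Cl4 moves from boron to the carbon with the tert-butyl group, and boron, with its two remaining chlorines, ends on the carbon with the hydrogen.

As drawn, from left to right, this step is a haloboration of an alkyne, boron and the halogen adding to one side over four centres.

What I want from this step is one number, and that is where the trouble starts. How high is the barrier? Which kind of energy is it quoted in, and from which zero is it counted? How far does the number move when either choice changes? All of it belongs to one and the same saddle point.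

Convention for these notes: unless the sentence names something else, read every energy as electronic energy at ωB97M-V/def2-TZVP on geometries from B3LYP-D3(BJ)/def2-SVP in the gas phase and every barrier as measured from the separated molecules. In the calculation the step has a barrier of 9.7 kcal/mol in electronic energy above the separated molecules at ωB97M-V/def2-TZVP//B3LYP-D3(BJ)/def2-SVP in the gas phase.

Now a walk along the kinds of energy, starting from that bare electronic value. Zero-point energy is the vibrational energy that a molecule keeps even in its lowest quantum state. With that term included, the step has a barrier of 10.3 kcal/mol in electronic energy with zero-point energy above the separated molecules at ωB97M-V/def2-TZVP//B3LYP-D3(BJ)/def2-SVP in the gas phase. Enthalpy is the next kind, and here the step shows a barrier of 9.9 kcal/mol in enthalpy above the separated molecules at ωB97M-V/def2-TZVP//B3LYP-D3(BJ)/def2-SVP in the gas phase. Free energy is the next stop, with a barrier of 21.4 kcal/mol in free energy (harmonic, 1 atm) above the separated molecules at ωB97M-V/def2-TZVP//B3LYP-D3(BJ)/def2-SVP in the gas phase. The low modes can be treated another way, which gives a barrier of 22.2 kcal/mol in free energy (low modes after Grimme, 1 atm) above the separated molecules at ωB97M-V/def2-TZVP//B3LYP-D3(BJ)/def2-SVP in the gas phase.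

The last variation along this line is the standard state. For the harmonic treatment that choice gives a barrier of 19.5 kcal/mol in free energy (harmonic, 1 M) above the separated molecules at ωB97M-V/def2-TZVP//B3LYP-D3(BJ)/def2-SVP in the gas phase. For the Grimme treatment it gives a barrier of 20.3 kcal/mol in free energy (low modes after Grimme, 1 M) above the separated molecules at ωB97M-V/def2-TZVP//B3LYP-D3(BJ)/def2-SVP in the gas phase.

Now the starting point. Everything above counts from the separated molecules. The two partners also form a complex, and this is a zero of its own. Counted from there, the calculation has a barrier of 13.8 kcal/mol in electronic energy above the complex of the two partners at ωB97M-V/def2-TZVP//B3LYP-D3(BJ)/def2-SVP in the gas phase. The same zero in free energy gives a barrier of 16.4 kcal/mol in free energy (harmonic, 1 atm) above the complex of the two partners at ωB97M-V/def2-TZVP//B3LYP-D3(BJ)/def2-SVP in the gas phase. With low modes after Grimme, that zero gives a barrier of 15.3 kcal/mol in free energy (low modes after Grimme, 1 atm) above the complex of the two partners at ωB97M-V/def2-TZVP//B3LYP-D3(BJ)/def2-SVP in the gas phase.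

How far apart do the two zeros lie? Counted from the complex of the two partners the barrier in electronic energy at B3LYP-D3(BJ)/def2-SVP in the gas phase is 6.6 kcal/mol higher than counted from the separated molecules. The depth of the complex is no sharp number here: in a double-zeta basis close partners borrow each other's basis functions, and that lowers both the complex and the transition state by a few kcal/mol against the separated molecules.

Where does the step lead? The product has Cl4 on C6 and B3 on C8, with a double bond between those two carbons. The path has a reaction energy of -16.5 kcal/mol in electronic energy between the minima at the two ends of the path at B3LYP-D3(BJ)/def2-SVP in the gas phase. The step has a reaction energy of -14.7 kcal/mol in electronic energy between the minima at the two ends of the path at ωB97M-V/def2-TZVP//B3LYP-D3(BJ)/def2-SVP in the gas phase.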